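As drawn, `Fc1cc2[c:4]([C:9](=[O:8])[O-:6])[n:2][o:10][c:1]2cc1-c1ccncc1>>[O:8]=[C:9]=[O:6].Fc1cc([C:4]#[N:2])[c:1]([O-:10])cc1-c1ccncc1` has two bonds to break, C9-C4 and N2-O10, and none to form. As drawn, from left to right, this step is a Kemp decarboxylation, in which a 1,2-benzisoxazole-3-carboxylate loses carbon dioxide as the N-O bond breaks, drawn as one step. The reactant holds a five-membered ring fused to a benzene ring, and that benzene ring bears a fluorine atom and a pyridyl group. C4 carries the carboxylate group: C9 with O8 and O6, and the formal negative charge on O6. N2 is bonded to C4 and to O10, and O10 is bonded to C1. On the product side, C9 stands between O6 and O8 in carbon dioxide, C4 and N2 make up the cyano group, and O10 is a phenolate oxygen on C1 that now bears the formal negative charge.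

Several things remain open from the drawing alone. How far have the two breaking bonds stretched at the transition state, how far has each changed as a bond, and where does the negative charge go?

The reactant has C9-C4 measuring 1.53 Å at the reactant end of the path and N2-O10 measuring 1.40 Å. The path passes a structure with a single imaginary frequency of 412i cm-1 and lengths of 1.81 Å for C9-C4 and 2.10 Å for N2-O10 at the transition state. The bond orders are of Wiberg's kind, in the IAO basis and the charges are IAO charges, at B3LYP-D3(BJ)/ma-def2-SVP (with p functions on hydrogen). The bond order of C9-C4 at the transition state, 0.50, is larger than that of N2-O10, 0.37. How far has each bond come from its start? C9-C4 has made 46% of its change in bond order at the transition state, and N2-O10 has made 66% of its change in bond order. At the transition state, N2-O10 is further along than C9-C4. The two breaking bonds have made 56% of their change in bond order on average at the transition state, and the transition state is central. Along the path the bonds change in one stage. Around C9, the same structure has a bond order of 1.67 for O6-C9 at the transition state and a bond order of 1.67 for O8-C9. On the ring side it has a bond order of 2.14 for C4-N2 and a bond order of 1.34 for O10-C1.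

Now the negative charge. O10 carries -0.20 e on O10 at the reactant end of the path, then -0.51 e on O10 at the transition state. N2 has -0.15 e on N2 at the reactant end of the path, then -0.21 e on N2 at the transition state.

How high is the climb to this structure, and where does the step end? Here the level is ωB97M-V/def2-TZVP//B3LYP-D3(BJ)/ma-def2-SVP (with p functions on hydrogen) in a conductor-like polarizable continuum model of acetonitrile, energies are told in electronic energy and a barrier is measured from the minimum at the reactant end of the path, save where something else is named; the geometries were optimised in that medium too. In the calculation the climb comes out as a barrier of 28.9 kcal/mol in electronic energy above the minimum at the reactant end of the path at ωB97M-V/def2-TZVP//B3LYP-D3(BJ)/ma-def2-SVP (with p functions on hydrogen) in a conductor-like polarizable continuum model of acetonitrile. The step closes with a reaction energy of -24.1 kcal/mol in electronic energy between the minima at the two ends of the path at ωB97M-V/def2-TZVP//B3LYP-D3(BJ)/ma-def2-SVP (with p functions on hydrogen) in a conductor-like polarizable continuum model of acetonitrile.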